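Notes to self on the ring opening `C[C:2]1=[CH:3][C@@:9]2(N)N[C@@H:4]12>>C[c:2]1[cH:3][c:9](N)[nH][cH:4]1`.

Start with what the drawing of `C[C:2]1=[CH:3][C@@:9]2(N)N[C@@H:4]12` shows. C2 carries the methyl group and is double-bonded to C3, which carries one hydrogen. C3 is joined to C9, and C9 holds the free amino group as well as the ring nitrogen. That ring nitrogen, which has its own hydrogen, bridges C9 and C4. C4 has one hydrogen and is joined back to C2. So C2, C3, C9 and C4 make a four-membered carbon ring, and C9, C4 and the bridging nitrogen make a three-membered ring that shares the C9-C4 edge with it.

In the product `C[c:2]1[cH:3][c:9](N)[nH][cH:4]1` the bond shared by the two rings is gone: C9-C4 breaks. All other connections stay as they are, so the five atoms C2, C3, C9, nitrogen and C4 are left as one five-membered ring, with the methyl group still on C2 and the amino group still on C9. No atom moves from one neighbour to another; one bond is cut and the remaining ring bonds are redrawn. At the saddle point the reacting atoms C2, C3, C9 and C4 form a ring of four atoms, and the breaking C9-C4 bond also lies in a ring of three with the bridging nitrogen.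

The questions I want answered for later use: how high is the climb to cut that one shared bond, how much energy separates the two ends of the path, and how much do both numbers move when the level changes while the geometries stay those of the first optimisation?

The convention comes first: barriers are counted from the minimum at the reactant end of the path; unless something else is named they are given in electronic energy, in the gas phase, at B3LYP-D3(BJ)/def2-SVP.

For the geometry's own level the calculation gives a barrier of 15.9 kcal/mol in electronic energy above the minimum at the reactant end of the path at B3LYP-D3(BJ)/def2-SVP in the gas phase. Across the whole step it gives a reaction energy in electronic energy between the minima at the two ends of the path at B3LYP-D3(BJ)/def2-SVP in the gas phase that comes to -79.3 kcal/mol.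

Now the next level. The calculation gives a barrier of 16.2 kcal/mol in electronic energy above the minimum at the reactant end of the path at B3LYP/def2-SVP//B3LYP-D3(BJ)/def2-SVP in the gas phase. As for the size of that change, at B3LYP-D3(BJ)/def2-SVP, in electronic energy, the D3(BJ) dispersion term moves the barrier, counted from the minimum at the reactant end of the path, by 0.3 kcal/mol, which counts as about the same. The two ends of the path are then separated by a reaction energy in electronic energy between the minima at the two ends of the path at B3LYP/def2-SVP//B3LYP-D3(BJ)/def2-SVP in the gas phase that comes to -78.7 kcal/mol.

Two levels remain. For one of them the calculation gives a barrier of 19.4 kcal/mol in electronic energy above the minimum at the reactant end of the path at M06-2X/def2-TZVP//B3LYP-D3(BJ)/def2-SVP in the gas phase. Against the starting level, in electronic energy in the gas phase, the change from B3LYP-D3(BJ)/def2-SVP to M06-2X/def2-TZVP//B3LYP-D3(BJ)/def2-SVP raises the barrier, counted from the minimum at the reactant end of the path, by 3.5 kcal/mol. For the step as a whole it gives a reaction energy in electronic energy between the minima at the two ends of the path at M06-2X/def2-TZVP//B3LYP-D3(BJ)/def2-SVP in the gas phase that comes to -73.7 kcal/mol.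

For the other one the calculation gives a barrier of 19.4 kcal/mol in electronic energy above the minimum at the reactant end of the path at ωB97M-V/def2-TZVP//B3LYP-D3(BJ)/def2-SVP in the gas phase. Again set against the starting level, in electronic energy in the gas phase, the change from B3LYP-D3(BJ)/def2-SVP to ωB97M-V/def2-TZVP//B3LYP-D3(BJ)/def2-SVP raises the barrier, counted from the minimum at the reactant end of the path, by 3.5 kcal/mol. The step as a whole comes out with a reaction energy in electronic energy between the minima at the two ends of the path at ωB97M-V/def2-TZVP//B3LYP-D3(BJ)/def2-SVP in the gas phase that comes to -72.7 kcal/mol.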